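Exam question: trace the step `C1CC1[NH2+:7][BH3-:4].COC[N:2]=[CH2:3]>>C1CC1[NH:7][BH2:4].COC[NH:2][CH3:3]` along its path from the reactant end to the product end, and state the height of its barrier.

Answer. Begin with the left-hand partner, `[BH3-:4][NH2+:7]C1CC1`. N7 carries a three-membered carbon ring and two hydrogens, one of them H7, and it is bonded to the boron atom B4. N7 bears a formal positive charge and B4 a formal negative charge, and H4 is one of the three hydrogens on B4. The other partner, `[CH2:3]=[N:2]COC`, has a double bond between N2 and C3. C3 is a methylene end, and N2 carries a methoxymethyl group, so the carbon next to N2 also holds an oxygen. Two bonds break, H7-N7 and B4-H4, and two bonds form, H7-N2 and H4-C3. C3-N2 drops to a single bond. On the right-hand side, `[BH2:4][NH:7]C1CC1` carries no formal charges, and in `[CH3:3][NH:2]COC` N2 bears the former H7 while C3 is a methyl group that includes H4. H7 thus passes from N7 to N2, and H4 passes from B4 to C3.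

As drawn, from left to right, this step is a transfer of two hydrogens from an amine borane to an imine.

Two conventions apply from here on. Throughout, unless something else is named, an energy here is an electronic energy at B3LYP-D3(BJ)/def2-SVP in the gas phase, and a barrier is counted from the complex of the two partners. Likewise, bond orders are Wiberg bond orders in the IAO basis and charges are IAO charges.

The atoms to watch are H7, with its bonds to N7 and N2, and H4, with its bonds to B4 and C3. 2% of the way along the stretch of the path in which the bonds change the electronic energy at B3LYP-D3(BJ)/def2-SVP in the gas phase lies 5.3 kcal/mol above the complex of the two partners; H7-N2 measures 1.75 Å (bond order 0.10), H4-C3 measures 2.15 Å (0.05), H7-N7 measures 1.04 Å (0.79), B4-H4 measures 1.23 Å (0.92). The path runs in one stage.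

Where does the transition state lie? 48% of the stretch of the path in which the bonds change lies before the transition state.

How high is it? The climb comes out as a 13.9 kcal/mol barrier at B3LYP-D3(BJ)/def2-SVP in the gas phase, in electronic energy, above the complex of the two partners, and next to it stands a 19.3 kcal/mol barrier at ωB97M-V/def2-TZVP//B3LYP-D3(BJ)/def2-SVP in the gas phase, in electronic energy, above the complex of the two partners.

How far have the bond changes come at this point? Judged by how far the bond changes have come at the transition state, 39% on average (under 40% early, over 60% late), the transition state is early; the per cent of the stretch says where it lies on the way, which is another measure.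

How do the two bonds at H7 compare there? At the transition state, H7-N7 and H7-N2 are about equally far along.

And the two bonds at H4? At the transition state, B4-H4 and H4-C3 are about equally far along.

H7 and H4 are the atoms to read once more, now toward the far side of the stretch. 95% of the way along the stretch of the path in which the bonds change the electronic energy at B3LYP-D3(BJ)/def2-SVP in the gas phase lies 17.1 kcal/mol below the complex of the two partners; H7-N2 measures 1.02 Å (bond order 0.86), H4-C3 measures 1.11 Å (0.88), H7-N7 measures 1.95 Å (0.04), B4-H4 measures 1.95 Å (0.06). The path goes on beyond the point at 95% of that stretch: the energy there is still 13.3 kcal/mol above the minimum at the product end of the path. The step as a whole has a reaction energy of -30.4 kcal/mol at B3LYP-D3(BJ)/def2-SVP in the gas phase, in electronic energy, between the minima at the two ends of the path.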